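`CO[c:8]1o[cH:6][cH:1][cH:9]1.C1COC([CH:2]=[O:5])O1`

What does putting a methoxy group in place of an ethyl group on C8 do to the two bonds that form? Notes to self, starting with the methoxy member as drawn: `CO[c:8]1o[cH:6][cH:1][cH:9]1.C1COC([CH:2]=[O:5])O1>>CO[C@:8]12O[C@H:6]([CH:1]=[CH:9]1)[C@H:2](C1OCCO1)[O:5]2`. The furan is `CO[c:8]1o[cH:6][cH:1][cH:9]1` and the aldehyde partner is `C1COC([CH:2]=[O:5])O1`. The ethyl member swaps in `CCc1ccco1` and changes nothing else.

Reading the labels: the five-membered ring runs from C8 to the ring oxygen, on to C6, then C1, then C9 and back to C8. C8 holds the varied group and C6 holds a hydrogen. On the partner, C2 is the aldehyde carbon and O5 its oxygen. Two bonds form, C6-C2 and C8-O5, and a new ring closes across the furan. C1-C9 rises to a double bond. C6-C1 drops to a single bond, C9-C8 drops to a single bond, and C2-O5 drops to a single bond as well. The varied group therefore sits directly on an atom that gains a bond, and C6, the other furan atom that gains one, stands across the ring oxygen from it.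

Open points: how high is the barrier with each group? How far has each new bond come at the transition state? Does the bond at C8 differ between the two members?

Energies come up now. Here the level is ωB97M-V/def2-TZVP//B3LYP-D3(BJ)/def2-SVP in the gas phase, energies are told in electronic energy and a barrier is measured from the separated molecules, save where something else is named. As computed, from the ethyl member to the methoxy member the barrier in electronic energy above the separated molecules at ωB97M-V/def2-TZVP//B3LYP-D3(BJ)/def2-SVP in the gas phase goes down by 7.1 kcal/mol, from 15.5 kcal/mol to 8.4 kcal/mol.

On to the transition states. The calculation has an endo transition state for each member, its reacting atoms in a ring of six. For what comes next, the bond orders are of Wiberg's kind, in the IAO basis, at B3LYP-D3(BJ)/def2-SVP.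

The group stands on C8. The next bond to ask about is C8-O5. The share of its change in bond order that C8-O5 has made at the transition state of the ethyl member, 34%, is larger than that at the transition state of the methoxy member, 23%. Now for C6-C2, on the other side of the ring oxygen. The share of its change in bond order that C6-C2 has made at the transition state of the ethyl member, 67%, and that at the transition state of the methoxy member, 67%, are about the same. Looking inside each member, C6-C2 is further along than C8-O5 at the transition state of the methoxy member, and at the transition state of the ethyl member, C8-O5 is less advanced than C6-C2.

How evenly do the two bonds change? The synchronicity at the transition state of the methoxy member, 0.51, is smaller than that at the transition state of the ethyl member, 0.68. Averaged over the pair of bonds, the picture per member is this: the two forming bonds have made 45% of their change in bond order on average at the transition state of the methoxy member, and the two forming bonds have made 50% of their change in bond order on average at the transition state of the ethyl member. Placed on the path, the transition state is central in both members.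

Where does the step end? The methoxy member closes to `CO[C@@]12C=C[C@@H](O1)[C@H](C1OCCO1)O2`, the ethyl member to `CC[C@@]12C=C[C@@H](O1)[C@H](C1OCCO1)O2`. In the calculation, the reaction energy in electronic energy between the separate, relaxed molecules of the two sides at ωB97M-V/def2-TZVP//B3LYP-D3(BJ)/def2-SVP in the gas phase for the ethyl member, -4.7 kcal/mol, is higher than that for the methoxy member, -10.0 kcal/mol.

For a second look at the two barriers, the barrier in electronic energy above the separated molecules at B3LYP-D3(BJ)/def2-SVP in the gas phase for the ethyl member, 12.7 kcal/mol, is higher than that for the methoxy member, 4.5 kcal/mol.

Does the share of its change that C8-O5 has made go along with the barrier here?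

In this pair the lower barrier in electronic energy above the separated molecules at ωB97M-V/def2-TZVP//B3LYP-D3(BJ)/def2-SVP in the gas phase goes with the smaller share of its change in bond order that C8-O5 has made at the transition state.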